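How high is the barrier for `COC(=O)[C:2]1=[C:5](CC#N)[CH2:7][N:4]=[N:6][CH2:9]1>>COC(=O)[C:2]([C:5](CC#N)=[CH2:7])=[CH2:9].[N:4]#[N:6]`, and which of its several numbers should I call the barrier?

Good question, and the drawing gets us started. Look at the groups on the ring. C2 carries the ester group and C5 carries the cyanomethyl group, and these two carbons share the ring double bond. Next to C5 stands the methylene carbon C7, and next to C2 stands the methylene carbon C9. C7 is bonded to N4, C9 is bonded to N6, and N4 and N6 share a double bond, which closes a six-membered ring.

Now compare the two sides. Two bonds break, C7-N4 and C9-N6. C7-C5 and C2-C9 each rise to a double bond, C5-C2 drops to a single bond, and N6-N4 rises to a triple bond. The step drawn here, read from left to right, is a retro-Diels-Alder loss of dinitrogen from a 3,6-dihydropyridazine to a diene.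

Before any calculation, what might one guess? The forecaster reasoned that this loss of dinitrogen would be easy because the departing fragment would gain a very strong triple bond. It reasoned that six electrons would spread over the ring in the transition state. The forecaster expected the ester to have a small effect on the height. For the overall energy change, the forecaster reasoned that the new triple bond would supply the main gain and that conjugation of the diene with the ester would add a little.

Now we can put energies on the step. What follows is electronic energy at ωB97M-V/def2-TZVP on geometries from B3LYP-D3(BJ)/def2-SVP in the gas phase wherever nothing else is named, with each barrier counted from the reactant at its lowest located minimum. The saddle point of this step has a barrier in electronic energy above the reactant at its lowest located minimum at ωB97M-V/def2-TZVP//B3LYP-D3(BJ)/def2-SVP in the gas phase that comes to 13.8 kcal/mol. The blind forecast of 27.0 kcal/mol for the barrier in electronic energy above the reactant at its lowest located minimum at ωB97M-V/def2-TZVP//B3LYP-D3(BJ)/def2-SVP in the gas phase came out 13.2 kcal/mol too high.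

One saddle point can be quoted in several kinds of energy, and we will take them one at a time, moving on from the bare electronic energy. Adding zero-point energy brings us to a barrier in electronic energy with zero-point energy above the reactant at its lowest located minimum at ωB97M-V/def2-TZVP//B3LYP-D3(BJ)/def2-SVP in the gas phase that comes to 12.1 kcal/mol. Enthalpy comes next, with a barrier in enthalpy above the reactant at its lowest located minimum at ωB97M-V/def2-TZVP//B3LYP-D3(BJ)/def2-SVP in the gas phase that comes to 12.2 kcal/mol. For free energy, the calculation reports a barrier in free energy (harmonic, 1 atm) above the reactant at its lowest located minimum at ωB97M-V/def2-TZVP//B3LYP-D3(BJ)/def2-SVP in the gas phase that comes to 12.4 kcal/mol.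

The soft vibrations can also be treated differently. The treatment of low modes after Grimme places each vibration's entropy between that of a harmonic oscillator and that of a free rotor, closer to the rotor the softer the vibration, while zero-point energy and enthalpy stay harmonic. With that treatment, the saddle point has a barrier in free energy (low modes after Grimme, 1 atm) above the reactant at its lowest located minimum at ωB97M-V/def2-TZVP//B3LYP-D3(BJ)/def2-SVP in the gas phase that comes to 12.3 kcal/mol. The standard state comes at the end of the list, with a barrier in free energy (harmonic, 1 M) above the reactant at its lowest located minimum at ωB97M-V/def2-TZVP//B3LYP-D3(BJ)/def2-SVP in the gas phase that comes to 12.4 kcal/mol and a barrier in free energy (low modes after Grimme, 1 M) above the reactant at its lowest located minimum at ωB97M-V/def2-TZVP//B3LYP-D3(BJ)/def2-SVP in the gas phase that comes to 12.3 kcal/mol.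

That leaves the question of where the step leads. The step has a reaction energy of -30.5 kcal/mol in electronic energy between the minima at the two ends of the path at B3LYP-D3(BJ)/def2-SVP in the gas phase. The path shows a reaction energy of -36.7 kcal/mol in electronic energy between the minima at the two ends of the path at ωB97M-V/def2-TZVP//B3LYP-D3(BJ)/def2-SVP in the gas phase. The calculation reports a reaction energy of -34.1 kcal/mol in electronic energy between the separate, relaxed molecules of the two sides at ωB97M-V/def2-TZVP//B3LYP-D3(BJ)/def2-SVP in the gas phase. The blind forecast of -46.0 kcal/mol for the reaction energy in electronic energy between the separate, relaxed molecules of the two sides at ωB97M-V/def2-TZVP//B3LYP-D3(BJ)/def2-SVP in the gas phase came out 11.9 kcal/mol too low.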